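The forecaster thought first of an alkyl shift inside one molecule. Here is what can be read off the drawing myself. The reactant is `O[C:9]#[C:5][NH:7][CH2:6][CH2:8]O` and the product is `[H]/[O+]=[C:9](/[C-:5]=[NH+:7]\[CH2-:6])[CH2:8]O`. C8 is the methylene carbon that carries the hydroxyl group of the chain. In the reactant it is bonded to C6, in the product to C9. So C8-C9 forms and C8-C6 breaks. The atoms C8, C6, N7, C5 and C9 make up the five-membered ring of the transition state. As drawn, the product carries four formal charges: plus on the oxygen attached to C9, minus on C5, plus on N7, minus on C6.

Now the forecaster's reasoning, kept short. The forecaster reasoned that the hydroxyl and amino groups on the triple bond push electron density toward C9, and that this should let C9 take up C8, but it was mistaken about the hydroxyl, which pushes π density toward C5. The forecaster judged that the cost would sit in what stays at C6, which it mistook for a bare methylene carbanion with almost nothing to stabilise its charge, though C6 in the product is an ylide carbon stabilised by the neighbouring iminium group. It reasoned that the product would be heavily charge-separated and should lie well above the reactant. The forecaster held that breaking an unactivated carbon-carbon single bond with no leaving group and no conjugating acceptor should be very expensive. It thought that handing a saturated carbon round a five-centre ring would be awkward in geometry as well. A very high barrier was therefore expected. The forecaster argued that a transition state before so costly a product should look like that product. The forecaster pictured the old bond to C8 as well stretched, and it pictured the new bond as largely made yet still long. The heavy atoms were expected to sit close to their product positions.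

Next, the calculated geometry. The saddle point shows lengths of 2.23 Å for C8-C9 and 2.27 Å for C8-C6 at the transition state. For what the electronic measures mean: charges are IAO charges and bond orders are Wiberg bond orders in the IAO basis, at B3LYP-D3(BJ)/def2-SVP on the data set's geometries. The two bonds to C8 come with a C8-C9 bond order of 0.38 at the transition state and a C8-C6 bond order of 0.43. On how far each has come: C8-C9 stands at 39% of its change in bond order, and C8-C6 stands at 57% of its change in bond order. Across both, on average the two forming and breaking bonds stand at 48% of their change in bond order. The calculation also gives a synchronicity of 0.81 at the transition state.

Now the energies, with the convention noted once for later: what follows is electronic energy at B3LYP-D3/TZVP in the gas phase wherever nothing else is named, with each barrier counted from the reactant as the data set optimised it on its own. The energies are the RGD1 data set's own, at B3LYP-D3/TZVP; the set assigned the saddle point to this reaction with a trained classifier and reports no path followed from it at a DFT level; bond orders and charges are ours, at B3LYP-D3(BJ)/def2-SVP on the data set's geometries. The calculation gives a barrier of 71.9 kcal/mol in electronic energy at B3LYP-D3/TZVP in the gas phase (above the reactant as the data set optimised it on its own). Between the two sides it gives a reaction energy of 12.5 kcal/mol in electronic energy at B3LYP-D3/TZVP in the gas phase (between the molecules of the two sides, each as the data set optimised it on its own). For the way back it gives a 59.4 kcal/mol reverse barrier in electronic energy at B3LYP-D3/TZVP in the gas phase (above the product as the data set optimised it on its own).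

Verdicts, item by item. On the height: the blind forecast of 70.0 kcal/mol for the barrier in electronic energy at B3LYP-D3/TZVP in the gas phase (above the reactant as the data set optimised it on its own) came out 1.9 kcal/mol too low, which counts as a hit. On the new bond: the blind forecast of 2.20 Å for C8-C9 at the transition state came out 0.03 Å too short, which counts as a hit. On the old bond: the forecast of 2.10 Å for C8-C6 came out 0.17 Å too short. On the position of the saddle point: the blind forecast that the transition state would be late does not hold: the saddle point is central.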